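`Br[c:3]1c[c:8]([O:5][CH2:4][CH:9]=[CH2:6])[cH:11][cH:2][cH:7]1>>Br[C:3]1=C[C:8](=[O:5])[C@@H:11]([CH2:6][CH:9]=[CH2:4])[CH:2]=[CH:7]1` On the way to the transition state, whose charge turns most toward the negative: that of the ether oxygen, that of a carbon of the allyl group, or that of a ring carbon?

As drawn, the reactant `Br[c:3]1c[c:8]([O:5][CH2:4][CH:9]=[CH2:6])[cH:11][cH:2][cH:7]1` is an allyl ether of a bromine-bearing benzene ring, and the product `Br[C:3]1=C[C:8](=[O:5])[C@@H:11]([CH2:6][CH:9]=[CH2:4])[CH:2]=[CH:7]1` is a six-membered ring ketone with the allyl group on the carbon next to the carbonyl group. One bond forms, C11-C6, and one bond breaks, O5-C4.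

Atom by atom, the IAO charge, at B3LYP-D3(BJ)/def2-SVP, in e at the reactant end of the path, then at the transition state, then at the product end: C11 -0.18, -0.16, -0.16; C8 0.21, 0.27, 0.35; O5 -0.33, -0.44, -0.41; C4 -0.04, -0.14, -0.28; C9 -0.14, -0.16, -0.11; C6 -0.28, -0.20, -0.22; C2 -0.12, -0.13, -0.10; C7 -0.17, -0.16, -0.16; C3 -0.03, -0.04, -0.02. O5 is the ether oxygen, placed between the ring and the allyl group, and C4 is the methylene carbon attached to it; in the calculation, the two largest shifts toward negative charge among the labelled atoms on the way to the transition state are O5's and C4's: 0.11 e and 0.10 e. Of the whole shift in charge on the labelled atoms about half lies before the transition state.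

Again reactant end, transition state, product end of the path: the Wiberg orders (IAO basis, at B3LYP-D3(BJ)/def2-SVP) of the bonds that change: C11-C6 0.00, 0.37, 0.94; O5-C4 0.94, 0.29, 0.01; C8-O5 1.07, 1.45, 1.79; C4-C9 1.02, 1.51, 1.96; C11-C8 1.34, 1.17, 0.96; C9-C6 1.97, 1.42, 1.03; C11-C2 1.47, 1.26, 1.03; C2-C7 1.40, 1.58, 1.81; C7-C3 1.43, 1.26, 1.12. O5-C4 is the link between the ether oxygen and the allyl methylene, while C11-C6 joins the terminal alkene carbon of the allyl group to the ring carbon beside the oxygen-bearing one; at the transition state O5-C4, which breaks, has gone through 70% of its change in bond order, the most among the bonds that form or break, and C11-C6, which forms, through 39%, the least. A synchronicity of 1 would mean that the bonds that form or break (C11-C6 and O5-C4) have all gone through the same share of their change in bond order at the transition state; it is 0.72, and the bonds that only change their order are not counted in it. The Wiberg orders of an atom's own changing bonds, summed at the reactant end of the path, then at the transition state, then at the product end: O5 (O5-C4 and C8-O5): 2.01, 1.74, 1.80, with a value at the transition state that is neither its lowest nor its highest by as much as 0.10; C4 (O5-C4 and C4-C9): 1.96, 1.80, 1.97, with its lowest value at the transition state.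

The transition state has a chair shape, with six of the labelled atoms in a ring that contains O5 and C4. For the passage of the allyl group from O5 to C11 the computed result is a barrier of 40.0 kcal/mol in electronic energy above the reactant at its lowest located minimum at ωB97M-V/def2-TZVP//B3LYP-D3(BJ)/def2-SVP in the gas phase.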